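Could you walk me through what happens when this nitrone meets this nitrile?

Gladly, and we can take it slowly. Start at the reactant end, with the structures as drawn: `C/[CH:5]=[N+:2](/C)[O-:9].CCS(=O)(=O)[C:6]#[N:1]>>CCS(=O)(=O)[C:6]1=[N:1][C@H:5](C)[N:2](C)[O:9]1`.

Take the molecule on the left, `C/[CH:5]=[N+:2](/C)[O-:9]`. Its reacting chain runs C5, N2, O9. C5 carries a methyl group and one hydrogen, and a double bond joins it to N2. N2 carries the second methyl group and the formal positive charge. O9 is joined to N2 by a single bond and carries the formal negative charge.

Now the other molecule, `CCS(=O)(=O)[C:6]#[N:1]`. C6 and N1 share a triple bond. C6 also carries the sulfur of the ethylsulfonyl group, and N1 has no other neighbour.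

On the right of the arrow stands `CCS(=O)(=O)[C:6]1=[N:1][C@H:5](C)[N:2](C)[O:9]1`, with a ring of five atoms: C5, N2, O9, C6 and N1. Compare the two sides atom by atom. Two bonds form, C5-N1 and O9-C6. C5-N2 drops to a single bond, and N1-C6 drops to a double bond. The formal charges are gone from the drawing on the right. C5 now has four different neighbours: N1, N2, the methyl carbon and the hydrogen. The ethylsulfonyl group stays on C6, and each methyl group stays on its atom.

As drawn, from left to right, this step is a 1,3-dipolar cycloaddition of a nitrone to a nitrile.

For all that comes, energies are given in electronic energy at B3LYP-D3(BJ)/def2-SVP in the gas phase, unless something else is named, and a barrier is counted from the complex of the two partners. Likewise, bond orders are Wiberg bond orders in the IAO basis and charges are IAO charges.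

How far apart do C5 and N1 stand, and O9 and C6, near the start? 1% into the stretch of the path in which the bonds change, the electronic energy at B3LYP-D3(BJ)/def2-SVP in the gas phase stands at 3.9 kcal/mol above the complex of the two partners; C5-N1 is 2.71 Å long (bond order 0.04), O9-C6 is 2.40 Å long (0.09).

Where does the transition state lie? The transition state lies at 56% of the stretch of the path in which the bonds change.

How high does that point stand? It carries a barrier of 15.6 kcal/mol in electronic energy above the complex of the two partners at B3LYP-D3(BJ)/def2-SVP in the gas phase. Beside it stands a barrier of 16.0 kcal/mol in electronic energy above the complex of the two partners at ωB97M-V/def2-TZVP//B3LYP-D3(BJ)/def2-SVP in the gas phase.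

How far have the two forming bonds come at that point? The two forming bonds have made 40% of their change in bond order at the transition state, on average: by that measure (under 40% early, over 60% late) it is central; where it lies on the way, in per cent of the stretch, is another measure.

The path has a single stage.

What do C5-N1 and O9-C6 look like on the far side of the transition state? 77% into the stretch of the path in which the bonds change, the electronic energy at B3LYP-D3(BJ)/def2-SVP in the gas phase stands at 7.5 kcal/mol above the complex of the two partners; C5-N1 is 1.86 Å long (bond order 0.65), O9-C6 is 1.56 Å long (0.79).

At 77% of that stretch the path is not yet at its end: the energy there lies 23.2 kcal/mol above the minimum at the product end of the path. The whole step carries a -15.7 kcal/mol reaction energy in electronic energy between the minima at the two ends of the path at B3LYP-D3(BJ)/def2-SVP in the gas phase.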